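Which bonds have to be made and which broken in `C/[N:1]=[CH:6]/[CH-:9][N+:7]#[C:2]c1ccc(Br)cc1>>C[n:1]1[cH:6][cH:9][n:7][c:2]1-c1ccc(Br)cc1`? The drawing marks one bond as forming, C2-N1, and none as breaking. N1 carries the methyl group and stands at one end of the open chain. C2 carries the bromophenyl group and stands at the other end. Between them lie C6, C9 and N7, and the new bond C2-N1 closes these five atoms into the five-membered ring on the right. On the left, N7 bears a formal positive charge and C9 a formal negative charge; the right side has no formal charges. C2-N7 is a triple bond on the left and a ring bond on the right. C6-N1 is a double bond on the left and a ring bond on the right. C9-C6 gains double-bond character.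

The step drawn here, read from left to right, is a ring closure of a C-imidoyl nitrile ylide to an imidazole.

Can one number at one level stand alone for this step? A sceptic has to ask where the structures come from. The saddle point and the minima on both sides were optimised at B3LYP-D3(BJ)/def2-SVP. Two further levels, PBE0-D3(BJ)/def2-SVP and ωB97X-D/def2-SVP, enter as single points on those structures. So two questions are open. How far does the barrier differ from level to level? And how high is it at each of them?

The level is B3LYP-D3(BJ)/def2-SVP in the gas phase, the energies are given in electronic energy and a barrier is counted from the reactant at its lowest located minimum, unless something else is named. The first test keeps the structures and takes a new level: going from B3LYP-D3(BJ)/def2-SVP to PBE0-D3(BJ)/def2-SVP//B3LYP-D3(BJ)/def2-SVP, in electronic energy in the gas phase, moves the barrier, counted from the reactant at its lowest located minimum, by 0.5 kcal/mol: the two values count as about the same. The second test takes the remaining level: going from B3LYP-D3(BJ)/def2-SVP to ωB97X-D/def2-SVP//B3LYP-D3(BJ)/def2-SVP, in electronic energy in the gas phase, moves the barrier, counted from the reactant at its lowest located minimum, by 0.7 kcal/mol: the two values count as about the same.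

With the shifts in hand, what are the barriers themselves? In the calculation, keeping the structures of the saddle point and of the minima on both sides as B3LYP-D3(BJ)/def2-SVP gave them, the barrier in electronic energy above the reactant at its lowest located minimum in the gas phase is 2.0 kcal/mol at B3LYP-D3(BJ)/def2-SVP, 1.5 kcal/mol at PBE0-D3(BJ)/def2-SVP and 2.7 kcal/mol at ωB97X-D/def2-SVP.

One more question concerns the two ends of the step, the open chain and the closed ring: what separates them in energy? The calculation places them at a reaction energy of -58.5 kcal/mol between the reactant and the product, each at its lowest located minimum, in electronic energy at B3LYP-D3(BJ)/def2-SVP in the gas phase. Next stands a reaction energy of -65.9 kcal/mol between the reactant and the product, each at its lowest located minimum, in electronic energy at PBE0-D3(BJ)/def2-SVP//B3LYP-D3(BJ)/def2-SVP in the gas phase. The remaining level brings a reaction energy of -67.4 kcal/mol between the reactant and the product, each at its lowest located minimum, in electronic energy at ωB97X-D/def2-SVP//B3LYP-D3(BJ)/def2-SVP in the gas phase.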